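In the reactant `[CH:11]1=[CH:10][C@@H:1]2[CH2:7][CH2:9][C@H:4]1[CH:8]=[C:5]2c1ccoc1`, a furan ring is attached at C5, and C5 is double-bonded to C8. C5 is also bonded directly to the bridgehead C1, whose other ring neighbour is C10. The second bridgehead, C4, is bonded to C8 and to C11, and C11 is double-bonded to C10. No substituent stands on C8, C10 or C11. The saturated bridge of C7 and C9 links C1 to C4.

The step as drawn is `c1cc([C:5]2=[CH:8][C@H:4]3[CH:11]=[CH:10][C@@H:1]2[CH2:7][CH2:9]3)co1>>c1cc(-[c:5]2[cH:1][cH:10][cH:11][cH:4][cH:8]2)co1.[CH2:7]=[CH2:9]`. The step drawn here, read from left to right, is a retro-Diels-Alder loss of an alkene from a bicyclooctadiene to an arene. The two bonds that break are C1-C7 and C4-C9. C7 and C9 leave as `C=C`, and the remaining six carbons make up the arene of `[cH:11]1[cH:10][cH:1][c:5](-c2ccoc2)[cH:8][cH:4]1`, which keeps the furan ring on C5.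

From these structures alone, a reader could reach a forecast in a few moves. The forecaster reasoned that C1-C7 would weaken more easily, since density left on C1 could spread into the C8-C5 double bond and, it mistakenly thought, on into the furan ring; that ring sits on C5, the middle carbon of the allyl unit, so the density can reach C8 but not the furan. The forecaster argued that C4 had only unsubstituted alkene carbons beside it. The forecaster concluded that C1-C7 would change before C4-C9. It pictured one transition state and no intermediate, a path in a single stage. The forecaster reasoned that the energy released would push the transition state toward the reactant side. It thought that the bridge bonds would have to stretch before the ring could become a benzene ring. It judged that these two effects would balance and that the transition state would be central. The forecaster reasoned that the furyl group would lower the barrier of an unsubstituted parent only slightly, through allylic stabilization at C1, which its mistaken premise implied but which a furyl group on C5 probably does not supply.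

The calculation can now be set against this reading of the structures. Bond orders are Wiberg bond orders in the IAO basis and charges are IAO charges. Unless something else is named, an energy here is an electronic energy at B3LYP-D3(BJ)/def2-SVP in the gas phase and a barrier is counted from the minimum at the reactant end of the path.

C1-C7 and C4-C9 are the bonds to watch along the path: 4% of the way along the stretch of the path in which the bonds change, the electronic energy at B3LYP-D3(BJ)/def2-SVP in the gas phase lies 7.3 kcal/mol above the minimum at the reactant end of the path; C1-C7 measures 1.69 Å (bond order 0.90), C4-C9 measures 1.73 Å (0.88).

Where does the transition state lie? The transition state comes at 44% of the stretch of the path in which the bonds change. The blind forecast that the transition state would be central holds: early or late is judged here by the bond orders: on average the two breaking bonds have come 50% of their way at the transition state (early under 40%, late over 60%), which makes it central; the place on the way, in per cent of the stretch, is a second measure.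

Do the two bridge bonds change together or one after the other? At the transition state, C4-C9 and C1-C7 are about equally far along. C1-C7 reaches half of its change at 45% of the stretch of the path in which the bonds change, and C4-C9 reaches half of its change at 43% of that stretch. As for their sequence, the blind forecast that C1-C7 would change before C4-C9 along the path stays open: the calculation does not settle it. The forecast that the path would run in one stage holds: the path has a single stage.

How high is the climb to the transition state? With the second functional, the climb comes out as a barrier that comes to 36.1 kcal/mol in electronic energy above the minimum at the reactant end of the path at ωB97M-V/def2-TZVP//B3LYP-D3(BJ)/def2-SVP in the gas phase. The path itself carries a barrier that comes to 29.8 kcal/mol in electronic energy above the minimum at the reactant end of the path at B3LYP-D3(BJ)/def2-SVP in the gas phase. The blind forecast of 37.0 kcal/mol for the barrier in electronic energy above the minimum at the reactant end of the path at B3LYP-D3(BJ)/def2-SVP in the gas phase proved 7.2 kcal/mol too high.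

The same two bonds, C1-C7 and C4-C9, can be read once more: 49% of the way along the stretch of the path in which the bonds change, the electronic energy at B3LYP-D3(BJ)/def2-SVP in the gas phase lies 29.5 kcal/mol above the minimum at the reactant end of the path; C1-C7 measures 2.13 Å (bond order 0.42), C4-C9 measures 2.17 Å (0.40).

The path goes on beyond the point at 49% of that stretch: the energy there is still 34.9 kcal/mol above the minimum at the product end of the path. The step as a whole comes with a -5.4 kcal/mol reaction energy in electronic energy between the minima at the two ends of the path at B3LYP-D3(BJ)/def2-SVP in the gas phase.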